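Looking at `[H]/N=[CH:9]/[N:1](N)[C:6](N)=[C:5](C)C>>[H]/N=[CH:9]/[C:5](C)(C)/[C:6](N)=[N:1]/N`, which bonds change in this step, and how high is its barrier?

Take the bonds to be made and broken: C5-C9 forms and N1-C9 breaks. In the same step, N1-C6 rises to a double bond and C6-C5 drops to a single bond.

Steps of two public data sets, computed anew, with the same pattern of forming, breaking and order-changing bonds between the same elements make up its class.

Now read the reactant with the labels in hand. N1 is a nitrogen with three single bonds: one to C9, one to C6 and one to an amino group, which gives the reactant a nitrogen-nitrogen single bond at N1. C9 carries one hydrogen and a double bond to a nitrogen, and that nitrogen carries a hydrogen of its own. This carbon-nitrogen double bond stands outside the list of changing bonds. C6 carries a second amino group, which gives it two nitrogen neighbours, and it has its double bond to C5. C5 bears two methyl groups, and it has no hydrogen and no bond to a nitrogen. The reactant holds no ring.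

At the saddle point the reacting atoms C5, C6, N1 and C9 form a ring of four atoms.

What is new in the product is a carbon with four carbon neighbours and a carbon-nitrogen double bond. C5 now bears its two methyl groups, C6 and C9, while C6 and N1 share the double bond, each with its amino group in place. The product is an open chain, and no hydrogen has changed its partner.

Geometries from B3LYP-D3(BJ)/def2-SVP; on them electronic energies in the gas phase, barriers from the minimum at the reactant end of the path.

45.3 kcal/mol at B3LYP/def2-SVP, 45.2 kcal/mol at B3LYP-D3(BJ)/def2-SVP: this step's barrier moves by -0.1 kcal/mol between the two.

Of its class 196 steps are computed alike: for them that move has a median of -0.1 kcal/mol, and eight of ten lie between -1.3 kcal/mol and +0.7 kcal/mol: this step lies inside that span.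

The class's median move, -0.1 kcal/mol, is small: what counts on a next step of this class computed alike is the allowance: the barrier at B3LYP/def2-SVP with the median added came within 1.2 kcal/mol of the barrier at B3LYP-D3(BJ)/def2-SVP in eight of ten or more of these steps.

For this step the sum is 45.2 kcal/mol and the barrier at B3LYP-D3(BJ)/def2-SVP 45.2 kcal/mol: 0.0 kcal/mol apart, within the allowance; taken as it is, the barrier at B3LYP/def2-SVP misses that at B3LYP-D3(BJ)/def2-SVP by 0.1 kcal/mol; this step is one of the 196 steps counted.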